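`[CH:7]#[N+:5][CH2-:6].C[Si](C)(C)C[C:4]#[CH:2]>>C[Si](C)(C)C[C:4]1=[CH:2][CH2:6][N:5]=[CH:7]1`

`[CH:7]#[N+:5][CH2-:6].COC[C:4]#[CH:2]>>COC[C:4]1=[CH:2][CH2:6][N:5]=[CH:7]1`

The two reactions shown share their class: either one, taken from left to right as drawn, is a 1,3-dipolar cycloaddition of a nitrile ylide to an alkyne.

One group is swapped between the two drawings, the one on C4: the (trimethylsilyl)methyl member carries a methylene bearing a silicon with three methyl groups, and the methoxymethyl member carries a methylene bearing an oxygen with one methyl group. On the left-hand side of each reaction stand two molecules: the nitrile ylide and a terminal alkyne with its triple bond between C4 and C2. On the right-hand side stands one molecule with a five-membered ring. That ring is built from C4, C2, C6, N5 and C7. The right-hand side has two bonds that the left-hand side lacks: C7-C4 forms, and C6-C2 forms. C4-C2 is a triple bond on the left and a double bond on the right. The carbon-nitrogen triple bond of the ylide is a double bond in the ring, and the formal charges of the ylide are gone. In both members the group sits directly on C4, an atom whose bonds change: an alkyne carbon on the left, a ring carbon on the right. The silicon of the one member and the oxygen of the other stand further off, on the methylene.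

Which member has the lower, that is the more negative, reaction energy is said only for differences above 1.0 kcal/mol; either member's reaction energy is a difference between the separate, relaxed molecules of the two sides: right-hand side less left-hand side; only the medium changes; the reaction energies stay electronic and at B3LYP-D3(BJ)/def2-SVP; in the solvent model no structure is relaxed again: reactants and products stand as optimised in the gas phase.

The (trimethylsilyl)methyl member has a reaction energy of -91.2 kcal/mol in the gas phase, the methoxymethyl member one of -93.7 kcal/mol, so that the methoxymethyl member lies 2.5 kcal/mol lower.

For the reaction energy in a conductor-like polarizable continuum model of toluene the calculation returns -90.4 kcal/mol for the (trimethylsilyl)methyl member and -93.0 kcal/mol for the methoxymethyl member: a difference of 2.6 kcal/mol, and the methoxymethyl member lies lower.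

The difference, the methoxymethyl member's reaction energy less the (trimethylsilyl)methyl member's, is itself a reaction energy: that of a formal exchange, the methoxymethyl member's reaction run forwards and the (trimethylsilyl)methyl member's run backwards.

Between the gas phase and the conductor-like model of toluene the shifts in reaction energy are +0.8 kcal/mol for the (trimethylsilyl)methyl member, +0.7 kcal/mol for the methoxymethyl member; the difference was -2.5 kcal/mol and becomes -2.6 kcal/mol: a change of 0.1 kcal/mol.

In this class, where 330 pairs of 305 reactions are counted, 0.2 kcal/mol is the median size of a difference's change, 0.6 kcal/mol that of a reaction energy's shift; in eight pairs out of ten the change is 0.3 kcal/mol or less; a lower member can be named in the gas phase in 193 pairs: in the conductor-like model of toluene the same member is lower in 183, the other in none, and the call is too close in 10; this pair was itself counted for the class.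

For one more pair from the class, no correction is applied: the difference in the gas phase is taken over in the conductor-like model of toluene, and eight times out of ten that misses by 0.3 kcal/mol or less; the ranking is kept in 183 of 193 ranked pairs; single reaction energies are shifted at least twice as much, 0.6 kcal/mol against 0.2 kcal/mol in the median; the 0.3 kcal/mol reflects how the differences scatter, not how accurate the continuum model is.

The rule, applied to this pair, misses by 0.1 kcal/mol, within the 0.3 kcal/mol allowed; the methoxymethyl member stays the lower member, in the gas phase and in the conductor-like model of toluene.

How often such an estimate holds was counted on some computed cases of the class; for further cases it may hold less often.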